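Notes for later, the step as drawn: `[C@@H]12[C@@]3(CC[C@@H](C)[C@]1([C@H](O)C[C@@]([CH:6]=[CH2:2])(C[C@@H]3C)C)C)CCC2.c1c([C:8]#[N+:1][O-:7])ccc(c1)F>>[CH2:2]1[C@@H:6]([C@]2(C[C@H](C)[C@@]34CCC[C@H]4[C@@](C)([C@H](C)CC3)[C@@H](C2)O)C)[O:7][N:1]=[C:8]1c1ccc(cc1)F`

The forecaster thought that C2-C8 and C6-O7 would form in one step but at unequal rates. The forecaster was given the drawings, the changing bonds, the method and the questions, and no number. The forecaster reasoned that the unhindered terminal carbon C2 would attack C8, so C2-C8 should run ahead of C6-O7 at the saddle point. The forecaster argued that the fully substituted ring carbon beside C6 would hold O7 off, and it expected a somewhat long C6-O7 distance. It reasoned that O7 would close late because the oxygen end would have to bend in. It expected C2-C8 to be the shorter of the two distances.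

For the barrier, the forecaster judged that the aryl group would add slight stabilisation to the reactant and lose part of it on bending. The para fluorine should have little effect. The forecaster reasoned that dispersion contact between the large polycyclic substrate and the aryl ring would lower the barrier in the gas phase. The forecaster thought that the quaternary neighbour would push the barrier up only mildly, since the aryl end would point away from it. The forecaster concluded with one figure for the barrier, set by that balance.

The drawing shows a cycloaddition of a nitrile oxide to a terminal alkene.

The neural network potential OrbMol v2 supplied both energies and geometries. The potential was built to copy ωB97M-V with def2-TZVPD. Geometries and energies both carry a correction from a small network taught on related steps at the potential's target DFT level. For the energies, barriers count from the separate molecules, as gas-phase electronic energy.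

The reactants face a barrier that comes to 11.6 kcal/mol. The blind guess of 10.5 kcal/mol for the barrier came out 1.1 kcal/mol too low. Across the whole step the calculation yields a -51.3 kcal/mol reaction energy between the separated, relaxed molecules of both sides. A single initial conformer stands behind the barrier.

Now the bonds. Wiberg bond orders and charges are those of GFN2-xTB. The two new bonds show a bond order of 0.26 for C2-C8 at the transition state and a bond order of 0.18 for C6-O7. On the other side of the ledger stand a bond order of 1.69 for C2-C6, a bond order of 2.06 for C8-N1 and a bond order of 1.38 for N1-O7. Charge moves between the partners too: the substrate has given up electron density at the saddle point, and the fluorophenyl nitrile oxide has taken up electron density at the saddle point.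

The drawn product holds a new five-membered ring bearing the fluorophenyl group. C2-C8 and C6-O7 are the new bonds in it. For reference, the optimised structure shows C2-C8 of length 1.50 Å at the path's product end and C6-O7 at 1.45 Å at the product end.

On to the distances in the saddle-point picture. The structure shows C2-C8 at 2.18 Å in the transition state, and the forecast of 2.25 Å for C2-C8 came out 0.07 Å too long. Over at the oxygen end, the computation returns C6-O7 measuring 2.31 Å at the saddle. The forecast of 2.42 Å for C6-O7 turned out 0.11 Å too long.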